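`O=[C:5]1[O:1][C@H:10]2[CH:9]=[CH:11][C@:6]1(F)[CH:8]=[C:4]2c1cccs1`

The bonds in question are C6-C5 and C10-O1, in this reaction: `O=[C:5]1[O:1][C@H:10]2[CH:9]=[CH:11][C@:6]1(F)[CH:8]=[C:4]2c1cccs1>>O=[C:5]=[O:1].F[c:6]1[cH:11][cH:9][cH:10][c:4](-c2cccs2)[cH:8]1`. The step drawn here, read from left to right, is a retro-Diels-Alder loss of carbon dioxide from the bicyclic adduct of a 2-pyrone and an alkyne. The left side is one molecule, a bicyclic lactone with C6 and C10 as its bridgeheads. Three two-atom bridges join those two carbons: the lactone bridge of C5 and O1, the alkene bridge of C11 and C9, and the alkene bridge of C8 and C4. C5 carries the carbonyl oxygen and is bonded to C6, while O1 is bonded to C10. The right side is two molecules. One is carbon dioxide, made of C5, O1 and the carbonyl oxygen. The other is a benzene ring whose six carbons are the two bridgeheads and the four carbons of the alkene bridges. Two bonds break, C6-C5 and C10-O1. No pair of atoms is joined on the right that was not already joined on the left. O1-C5 rises to a double bond in carbon dioxide. C6-C11, C6-C8, C9-C10 and C10-C4 are drawn single on the left and gain double-bond character in the benzene ring. C11-C9 and C8-C4 are drawn double on the left and are ring bonds of the benzene ring on the right. C6 carries fluorine and C10 a hydrogen. C4 carries a thiophene ring, joined through the carbon next to its sulfur, and C8, C9 and C11 each carry a hydrogen. In the product, C8 stands between the carbon with the fluorine and the carbon with the thiophene ring, which places those two groups meta. All energies are electronic energies in the gas phase; both levels are run on one set of geometries, from B3LYP-D3(BJ)/def2-SVP; each reaction energy is taken between the separate, relaxed molecules of the two sides. This step's reaction energy is -49.3 kcal/mol at M06-2X/def2-TZVP and -46.8 kcal/mol at ωB97M-V/def2-TZVP; the shift is +2.5 kcal/mol. Among the 367 steps counted for this class, the median shift is +2.7 kcal/mol and eight of ten fall between +2.4 kcal/mol and +3.2 kcal/mol; this step is among those counted and lies inside that span. With a further step of this class in hand, add 2.7 kcal/mol to its reaction energy at M06-2X/def2-TZVP to estimate the one at ωB97M-V/def2-TZVP; the margin is 0.5 kcal/mol (how far the span above reaches from its median); the margin is on the shift between the two levels alone, not on how accurate either level is. For this step the rule yields -49.3 kcal/mol plus 2.7 kcal/mol, that is -46.6 kcal/mol, where ωB97M-V/def2-TZVP gives -46.8 kcal/mol, a gap of 0.2 kcal/mol, inside the margin.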